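Take the bonds that have to be made and broken in this reaction: `C[C:3]1=[CH:7][C@@H:10]2[C:9](=O)[O:1][C@H:8]1[C:2](Br)=[CH:4]2>>C[c:3]1[cH:7][cH:10][cH:4][c:2](Br)[cH:8]1.O=[C:9]=[O:1]`. Two bonds break, C10-C9 and C8-O1, and no pair of atoms that stands unbonded on the left ends up bonded on the right. The step drawn here, read from left to right, is a retro-Diels-Alder loss of carbon dioxide from the bicyclic adduct of a 2-pyrone and an alkyne.

What is the molecule on the left? It is a bicycle with two bridgehead carbons, C10 and C8, and each of them carries one hydrogen. Three bridges run between these bridgeheads, each two atoms long. One bridge is C7 and C3, joined by a double bond. Another is C4 and C2, again joined by a double bond. The third is the lactone link: C9, the carbonyl carbon, is bonded to C10, and O1, the ring oxygen, is bonded to C8.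

What sits at the reacting atoms? C8 is bonded to O1, C3 and C2. C3 carries the methyl group and C2 carries the bromine atom, so both substituents stand on neighbours of C8. C10 is bonded to C9, C7 and C4, and its carbon neighbours C7 and C4 each carry a hydrogen. C9 keeps its carbonyl oxygen throughout.

What leaves, and what stays? C9 and O1 depart with that carbonyl oxygen as carbon dioxide, `O=[C:9]=[O:1]`, and O1-C9 rises to a double bond. The carbons C3, C7, C10, C4, C2 and C8 form a six-membered ring on the left, and they stay as the benzene ring of `C[c:3]1[cH:7][cH:10][cH:4][c:2](Br)[cH:8]1`. In that ring, C8 is the carbon between the one with the methyl group and the one with the bromine atom. C10-C7, C10-C4, C3-C8 and C8-C2, drawn single on the left, gain double-bond character. C7-C3 and C4-C2, drawn double on the left, lose double-bond character. No hydrogen moves: C7, C10, C4 and C8 keep theirs, and the molecule carries no formal charge on either side.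

Energies are electronic, at B3LYP-D3(BJ)/def2-SVP in the gas phase, counted from the minimum at the reactant end of the path; how far a bond has come means the share made of its change in Wiberg bond order between the path's two ends. This step's barrier is 16.3 kcal/mol and its reaction energy -52.3 kcal/mol. The saddle point has C10-C9 at 1.76 Å (bond order 0.64) and C8-O1 at 1.92 Å (bond order 0.45). There the two breaking bonds have come 40% of their way on the mean; in its class, 372 steps computed alike, the median is 39% and eight of ten lie between 36% and 41%: this step lies at the upper edge of that span, within a point of its end. Cut in two at their median reaction energy, -53.4 kcal/mol, these steps stand so: the more downhill half has its saddle points at a median of 39%, the other half at 39%: within a point of each other: in this class the two halves do not part; this step is of the less downhill half. Three classes, computed alike and ordered by their median reaction energies, each with that median and, behind it, the median of how far the bonds have come at its saddle points: this step's own class, 372 steps: -53.4 kcal/mol, 39%; 680 steps of the kind a 1,3-dipolar cycloaddition of a diazo compound to an alkene: -23.1 kcal/mol, 34%; 189 steps of the kind a loss of dihydrogen from a five-membered ring (a 1,4-elimination across the ring): +10.5 kcal/mol, 47%. In 0 of every 100 steps of this step's class the bond that stands in C10-C9's place is further along at the saddle point than the one in C8-O1's, in 83 the other way round; in 17 the two are level or no call can be made; in this step C8-O1 is the further along. In this step's class the bonds have come within 3 points of the class's median in eight of ten or more of the steps: so much to allow for on a next step of the class. At the more reliable ωB97M-V/def2-TZVP the median reaction energy for the 1,3-dipolar cycloaddition of a diazo compound to an alkene would be about -31 kcal/mol in place of -23.1 kcal/mol.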